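I start with the drawing. `C/[N+:2]([O-:6])=[CH:9]/c1ccc(F)cc1.CS[C:4]#[C:5]C>>CS[C:4]1=[C:5](C)[C@@H:9](c2ccc(F)cc2)[N:2](C)[O:6]1` On the left, N2 carries a methyl group and a formal positive charge, and O6 carries a formal negative charge. C9 is doubly bonded to N2 and bears one hydrogen and a fluorophenyl ring. On the alkyne, C4 bears a methylthio group and C5 bears a methyl group. Two bonds form, C9-C5 and O6-C4. C9-N2 drops to a single bond, and C4-C5 drops from a triple to a double bond. C4, C5, C9, N2 and O6 make up a ring of five atoms in the product.

As drawn, from left to right, this step is a 1,3-dipolar cycloaddition of a nitrone to an alkyne.

I now have one saddle point between these two ends. How high is it? In which kind of energy do I quote it? From which zero do I count?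

I need a convention before any number: energies are given in electronic energy at ωB97M-V/def2-TZVP//B3LYP-D3(BJ)/def2-SVP in the gas phase and a barrier is counted from the separated molecules, unless something else is named. On that footing the saddle point has a barrier of 15.9 kcal/mol above the separated molecules, in electronic energy at ωB97M-V/def2-TZVP//B3LYP-D3(BJ)/def2-SVP in the gas phase.

I take the kinds of energy in turn. Zero-point energy comes next, and I get a barrier of 16.9 kcal/mol above the separated molecules, in electronic energy with zero-point energy at ωB97M-V/def2-TZVP//B3LYP-D3(BJ)/def2-SVP in the gas phase.

The enthalpy of activation is the enthalpy of the saddle point minus the enthalpy of the reactants.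

For this step the calculation has a barrier of 16.3 kcal/mol above the separated molecules, in enthalpy at ωB97M-V/def2-TZVP//B3LYP-D3(BJ)/def2-SVP in the gas phase. I check that against the bare energy. At B3LYP-D3(BJ)/def2-SVP in the gas phase, enthalpy in place of electronic energy moves the barrier, counted from the separated molecules, by 0.4 kcal/mol: the two values count as about the same.

Free energy is my next stop. The harmonic treatment yields a barrier of 31.4 kcal/mol above the separated molecules, in free energy (harmonic, 1 atm) at ωB97M-V/def2-TZVP//B3LYP-D3(BJ)/def2-SVP in the gas phase. At B3LYP-D3(BJ)/def2-SVP in the gas phase, free energy (harmonic, 1 atm) in place of electronic energy raises the barrier, counted from the separated molecules, by 15.5 kcal/mol.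

I turn to the low modes. Grimme's treatment yields a barrier of 31.5 kcal/mol above the separated molecules, in free energy (low modes after Grimme, 1 atm) at ωB97M-V/def2-TZVP//B3LYP-D3(BJ)/def2-SVP in the gas phase.

The standard state is the last item on my list. I take the harmonic treatment again and find a barrier of 29.5 kcal/mol above the separated molecules, in free energy (harmonic, 1 M) at ωB97M-V/def2-TZVP//B3LYP-D3(BJ)/def2-SVP in the gas phase. Grimme's treatment brings a barrier of 29.6 kcal/mol above the separated molecules, in free energy (low modes after Grimme, 1 M) at ωB97M-V/def2-TZVP//B3LYP-D3(BJ)/def2-SVP in the gas phase. At B3LYP-D3(BJ)/def2-SVP in the gas phase, free energy (low modes after Grimme, 1 M) in place of electronic energy raises the barrier, counted from the separated molecules, by 13.7 kcal/mol.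

Now the zero. The two partners can also start out as a pair. Placed on that zero, the saddle point has a barrier of 22.2 kcal/mol above the complex of the two partners, in electronic energy at ωB97M-V/def2-TZVP//B3LYP-D3(BJ)/def2-SVP in the gas phase. I note one free-energy value on the same footing, a barrier of 23.8 kcal/mol above the complex of the two partners, in free energy (low modes after Grimme, 1 atm) at ωB97M-V/def2-TZVP//B3LYP-D3(BJ)/def2-SVP in the gas phase.

How far apart do the two zeros lie? Counted from the complex of the two partners the barrier in electronic energy at B3LYP-D3(BJ)/def2-SVP in the gas phase is 9.4 kcal/mol higher than counted from the separated molecules. Keep basis-set superposition in mind: with a double-zeta basis, partners that sit close use each other's basis functions, so the complex and the saddle point both come out a few kcal/mol too low relative to the separated molecules.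

Where does the step lead? The step shows a reaction energy of -40.0 kcal/mol between the minima at the two ends of the path, in electronic energy at ωB97M-V/def2-TZVP//B3LYP-D3(BJ)/def2-SVP in the gas phase. The geometry method shows a reaction energy of -33.2 kcal/mol between the minima at the two ends of the path, in electronic energy at B3LYP-D3(BJ)/def2-SVP in the gas phase.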